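`c1cc([C@@H:8]([CH:5]=[CH2:4])[S:3][C:7]#[N:1])ccn1`

C8 of `[CH2:4]=[CH:5][C@@H:8]([S:3][C:7]#[N:1])c1ccncc1` bears a pyridine ring, a vinyl group made up of C5 and C4, and the sulfur S3 of a thiocyanate group, in which C7 is triple-bonded to N1. The step is drawn as `c1cc([C@@H:8]([CH:5]=[CH2:4])[S:3][C:7]#[N:1])ccn1>>c1cc(/[CH:8]=[CH:5]\[CH2:4][N:1]=[C:7]=[S:3])ccn1`. The step drawn here, read from left to right, is a [3,3]-sigmatropic rearrangement of an allylic cyanate or thiocyanate to an isocyanate or isothiocyanate. In the same step N1-C4 forms and S3-C8 breaks, while C5-C4 drops to a single bond and C8-C5 rises to a double bond. C7-S3 rises to a double bond, and N1-C7 drops from a triple to a double bond. The reacting atoms form a ring of six atoms at the transition state.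

As sulfur departs, partial positive or radical character on C8 should spread into the pyridine ring, and that should lower the barrier relative to a plain allyl system. The forecaster reasoned that the new double bond C8-C5 would be conjugated with the ring and that this would also stabilise the product. The forecaster thought that the isothiocyanate would be the more stable group, with carbon-nitrogen bonds stronger than carbon-sulfur bonds. The cis alkene of the product was expected to give back part of that gain through imperfect conjugation. The forecaster concluded that the gain from the new group and the new conjugation would outweigh the cis alkene.

Here the level is ωB97M-V/def2-TZVP//B3LYP-D3(BJ)/def2-SVP in the gas phase, energies are told in electronic energy and a barrier is measured from the reactant at its lowest located minimum, save where something else is named. The calculation places the saddle point at a 26.3 kcal/mol barrier at ωB97M-V/def2-TZVP//B3LYP-D3(BJ)/def2-SVP in the gas phase, in electronic energy, above the reactant at its lowest located minimum. The blind forecast of 24.0 kcal/mol for the barrier in electronic energy above the reactant at its lowest located minimum at ωB97M-V/def2-TZVP//B3LYP-D3(BJ)/def2-SVP in the gas phase turned out 2.3 kcal/mol too low. The first correction brings a 26.4 kcal/mol barrier at ωB97M-V/def2-TZVP//B3LYP-D3(BJ)/def2-SVP in the gas phase, in electronic energy with zero-point energy, above the reactant at its lowest located minimum. Going from electronic energy to electronic energy with zero-point energy at B3LYP-D3(BJ)/def2-SVP in the gas phase moves the barrier, counted from the reactant at its lowest located minimum, by 0.1 kcal/mol: the two values count as about the same. The enthalpy of activation is the heat content of the saddle point minus that of the reactant, with zero-point and thermal vibrational energy included. Its value appears as a 25.7 kcal/mol barrier at ωB97M-V/def2-TZVP//B3LYP-D3(BJ)/def2-SVP in the gas phase, in enthalpy, above the reactant at its lowest located minimum. Going from electronic energy to enthalpy at B3LYP-D3(BJ)/def2-SVP in the gas phase moves the barrier, counted from the reactant at its lowest located minimum, by 0.6 kcal/mol: the two values count as about the same. Next in the series stands a 28.0 kcal/mol barrier at ωB97M-V/def2-TZVP//B3LYP-D3(BJ)/def2-SVP in the gas phase, in free energy (harmonic, 1 atm), above the reactant at its lowest located minimum. Going from electronic energy to free energy (harmonic, 1 atm) at B3LYP-D3(BJ)/def2-SVP in the gas phase raises the barrier, counted from the reactant at its lowest located minimum, by 1.7 kcal/mol. The treatment of the low modes gives a 27.3 kcal/mol barrier at ωB97M-V/def2-TZVP//B3LYP-D3(BJ)/def2-SVP in the gas phase, in free energy (low modes after Grimme, 1 atm), above the reactant at its lowest located minimum. The other standard state gives a 28.0 kcal/mol barrier at ωB97M-V/def2-TZVP//B3LYP-D3(BJ)/def2-SVP in the gas phase, in free energy (harmonic, 1 M), above the reactant at its lowest located minimum and a 27.3 kcal/mol barrier at ωB97M-V/def2-TZVP//B3LYP-D3(BJ)/def2-SVP in the gas phase, in free energy (low modes after Grimme, 1 M), above the reactant at its lowest located minimum.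

The count also has a second starting point, with a 25.7 kcal/mol barrier at ωB97M-V/def2-TZVP//B3LYP-D3(BJ)/def2-SVP in the gas phase, in electronic energy, above the minimum at the reactant end of the path.

The step closes with a -6.4 kcal/mol reaction energy at ωB97M-V/def2-TZVP//B3LYP-D3(BJ)/def2-SVP in the gas phase, in electronic energy, between the minima at the two ends of the path. The step also shows a -15.0 kcal/mol reaction energy at B3LYP-D3(BJ)/def2-SVP in the gas phase, in electronic energy, between the minima at the two ends of the path. The reaction has a -5.9 kcal/mol reaction energy at ωB97M-V/def2-TZVP//B3LYP-D3(BJ)/def2-SVP in the gas phase, in electronic energy, between the reactant and the product, each at its lowest located minimum. The blind forecast of -13.0 kcal/mol for the reaction energy in electronic energy between the reactant and the product, each at its lowest located minimum at ωB97M-V/def2-TZVP//B3LYP-D3(BJ)/def2-SVP in the gas phase turned out 7.1 kcal/mol too low.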